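`Br[C:8]#[N+:2][O-:6].O=C/[CH:7]=[CH:3]/c1ccco1>>O=C[C@@H:7]1[O:6][N:2]=[C:8](Br)[C@H:3]1c1ccco1`

`CC[C:8]#[N+:2][O-:6].O=C/[CH:7]=[CH:3]/c1ccco1>>CC[C:8]1=[N:2][O:6][C@@H:7](C=O)[C@@H:3]1c1ccco1`

The two reactions drawn here belong to one class: read from left to right, each is a 1,3-dipolar cycloaddition of a nitrile oxide to an alkene.

The single change between the two structures lies on C8 of the nitrile oxide: the bromo member carries a bromine atom there, and the ethyl member an ethyl group, joined through its methylene carbon. In each nitrile oxide, C8 is triply bonded to N2, which bears a positive formal charge, and N2 is singly bonded to O6, which bears a negative one. The alkene partner is identical in the two reactions: an aldehyde whose formyl group stands on C7 of the double bond C3-C7, with a furan ring on C3, attached through the ring carbon next to the ring oxygen. Two bonds form, C8-C3 and O6-C7, and no bond breaks as drawn. C3-C7 drops to a single bond, and C8-N2, triple in the nitrile oxide, is drawn double in the product. The changed group stands directly on C8, an atom that gains a bond, and takes no part in either new bond itself. Each product is an isoxazoline, a five-membered ring running O6, N2, C8, C3, C7, with the furan ring on C3 and the formyl group on C7.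

Every barrier below is an electronic energy in the gas phase; gaps of 1.0 kcal/mol or less are left uncalled; either member's barrier starts from the separated molecules; the geometries come from B3LYP-D3(BJ)/def2-SVP for both levels. For the bromo member the barrier at B3LYP-D3(BJ)/def2-SVP is 5.8 kcal/mol, for the ethyl member it is 8.3 kcal/mol; between the two lies a gap of 2.5 kcal/mol, the bromo member being the lower. At ωB97M-V/def2-TZVP, the bromo member has a barrier of 10.4 kcal/mol and the ethyl member one of 12.3 kcal/mol: the two lie 1.9 kcal/mol apart, and the bromo member has the lower barrier. Going from B3LYP-D3(BJ)/def2-SVP to ωB97M-V/def2-TZVP, the barrier of the bromo member moves by +4.6 kcal/mol, that of the ethyl member by +4.0 kcal/mol; the ethyl member's barrier less the bromo member's makes a gap of +2.5 kcal/mol before the change and of +1.9 kcal/mol after, a move of 0.6 kcal/mol. Across 781 counted pairs of 884 reactions in this class, a gap moves by 0.3 kcal/mol in the median where a barrier moves by 4.8 kcal/mol (sizes alone), and by 0.6 kcal/mol or less in eight pairs of ten; 445 of the pairs have a gap that is called at B3LYP-D3(BJ)/def2-SVP: at ωB97M-V/def2-TZVP the order is kept in 409 of these, turned round in none and too close to call in 36; this pair is among those counted. With a further pair of the class in view, the estimate of the gap at ωB97M-V/def2-TZVP is the gap at B3LYP-D3(BJ)/def2-SVP, to within 0.6 kcal/mol in eight cases of ten; a barrier by itself moves by 4.8 kcal/mol in the median, at least twice as far as a gap (0.3 kcal/mol); these numbers leave aside how near either level comes to the truth. This pair's gap moves by 0.6 kcal/mol, within the 0.6 kcal/mol that eight of ten keep; and the order stands: the lower barrier is the bromo member's at B3LYP-D3(BJ)/def2-SVP and at ωB97M-V/def2-TZVP.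

How often such an estimate holds was counted on some computed cases of the class; for further cases it may hold less often.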